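What sits on the reacting atoms? Read it off the reaction as drawn: `[CH2:6]=[N+:7]=[N-:3].Fc1cc(F)cc([C:1]#[CH:9])c1>>Fc1cc(F)cc([C:1]2=[CH:9][CH2:6][N:7]=[N:3]2)c1`. As drawn, from left to right, this step is a 1,3-dipolar cycloaddition of a diazo compound to an alkyne.

Start on the left. The diazo compound is a chain of three atoms: C6 carries two hydrogens and is double-bonded to N7, which bears the formal plus charge, and N7 is double-bonded to N3, which bears the formal minus charge. And the alkyne? Its triple bond joins C9, which carries one hydrogen, to C1, which carries the phenyl ring. That ring has a fluorine on each of the two positions meta to C1. Which bonds must change? You join the ends of the chain to the ends of the alkyne: C6-C9 forms, and N3-C1 forms. C6-N7 drops to a single bond, and C9-C1 goes from triple to double. What stands on the right? A neutral five-membered ring, with C6 now a methylene group between C9 and N7, and the phenyl ring still on C1.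

Nothing was optimised in a solvent model: the gas-phase geometries are kept, and the energy in such a model is computed on them as they are; every barrier is taken from the separated molecules; barriers are told in electronic energy, at B3LYP-D3(BJ)/def2-SVP. This step's barrier is 11.4 kcal/mol in a conductor-like polarizable continuum model of acetonitrile and 10.4 kcal/mol in the SMD (solvation model based on density) continuum model of acetonitrile, and the shift is -1.0 kcal/mol. Looking at all 520 counted steps of this class, the barrier shifts by a median of -0.8 kcal/mol, in eight of ten steps by -1.3 kcal/mol to -0.2 kcal/mol; this step is one of the counted; it lies within that span. Should a further step of the class come up, take 0.8 kcal/mol off its barrier in the conductor-like model of acetonitrile to estimate the one in the SMD model of acetonitrile; that estimate has a margin of 0.6 kcal/mol, the span's greatest distance from the median; such a margin leaves each model's own error aside; with 0.6 kcal/mol of margin on 0.8 kcal/mol, eight cases of ten share the sign of the shift, while its size runs from -1.3 kcal/mol to -0.2 kcal/mol. For the step at hand, 11.4 kcal/mol less 0.8 kcal/mol gives 10.6 kcal/mol, while the SMD model of acetonitrile gives 10.4 kcal/mol; the gap, 0.2 kcal/mol, lies inside the margin; had nothing been taken off, 1.0 kcal/mol would lie between the two.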